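Faced with `C=[C:9]([NH2:6])[CH2:1][C:8]#N>>C=[C:9]=[CH2:1].N#[C:8][NH2:6]`, the forecaster thought that a single molecule should split into two closed-shell pieces with no hydrogen moving. In the reactant `C=[C:9]([NH2:6])[CH2:1][C:8]#N` the amino nitrogen N6 sits on the alkene carbon C9, the methylene carbon C1 links C9 to the nitrile carbon C8, and the products are `C=[C:9]=[CH2:1]` and `N#[C:8][NH2:6]`. The bonds C1-C8 and C9-N6 break, N6-C8 forms, and C1-C9 rises to a double bond. The forecaster pictured N6, C9, C1 and C8 as a closed loop of four atoms at the transition state. The forecaster reasoned that such a four-centre reorganisation would have no orbital-symmetry-allowed route of low energy. The nitrogen lone pair might help a little toward the nitrile carbon, but the forecaster judged that nothing would compensate for the lost enamine conjugation and the new cumulene. The forecaster argued that the products should sit above the reactant. A barrier was expected in the range of thermal four-centre fragmentations. The forecaster concluded that an uphill step of this kind should have a late transition state. Both breaking bonds were expected to be stretched far beyond their equilibrium lengths, and the new nitrogen-carbon bond was expected to be largely formed. The forecaster guessed a definite length for C1-C8 and another for C9-N6 at that point.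

The calculation locates one saddle point on this route, with a single imaginary frequency of 485i cm-1, and the path has a single stage. The energies of this route obey one convention: barriers are counted from the minimum at the reactant end of the path; unless something else is named they are given in electronic energy, in the gas phase, at ωB97M-V/def2-TZVP//B3LYP-D3(BJ)/def2-SVP. The two ends of the path stand apart by a reaction energy of 36.6 kcal/mol in electronic energy between the minima at the two ends of the path at ωB97M-V/def2-TZVP//B3LYP-D3(BJ)/def2-SVP in the gas phase. The climb to the saddle point comes out as a barrier in electronic energy above the minimum at the reactant end of the path at ωB97M-V/def2-TZVP//B3LYP-D3(BJ)/def2-SVP in the gas phase that comes to 98.6 kcal/mol. The blind forecast of 65.0 kcal/mol for the barrier in electronic energy above the minimum at the reactant end of the path at ωB97M-V/def2-TZVP//B3LYP-D3(BJ)/def2-SVP in the gas phase was 33.6 kcal/mol too low.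

The geometry of the saddle point comes next, bond by bond. The carbon-carbon bond that breaks goes from C1-C8 at 1.47 Å at the reactant end of the path to C1-C8 at 1.72 Å at the transition state. The forecast of 2.15 Å for C1-C8 was 0.43 Å too long. The carbon-nitrogen bond that breaks goes from C9-N6 at 1.38 Å at the reactant end of the path to C9-N6 at 2.08 Å at the transition state. For this bond, the forecast of 1.95 Å for C9-N6 was 0.13 Å too short, which counts as a hit. The new bond between nitrogen and the nitrile carbon appears with N6-C8 at 1.48 Å, set beside N6-C8 at 1.34 Å at the product end of the path.

For the extent of each change, by bond order is meant the Wiberg bond order in the IAO basis, by charge the IAO charge, at B3LYP-D3(BJ)/def2-SVP. The optimised structure carries N6-C8 with a bond order of 0.90 at the transition state, C1-C8 with a bond order of 0.65 and C9-N6 with a bond order of 0.40. The bond order of C1-C8 at the transition state, 0.65, is larger than that of C9-N6, 0.40. Between the two carbons that stay bonded stands C1-C9 with a bond order of 1.25 at the transition state. Charges on the reacting atoms can be read in pairs. The nitrogen has N6 with a charge of -0.48 e at the reactant end of the path, and the saddle point gives N6 with a charge of -0.44 e at the transition state. The nitrile carbon has C8 with a charge of 0.13 e at the reactant end of the path, and the saddle point gives C8 with a charge of 0.17 e at the transition state. The methylene carbon has C1 with a charge of -0.28 e at the reactant end of the path, and the saddle point gives C1 with a charge of -0.35 e at the transition state.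

The motion across the saddle point is shared among the three bonds. Of the stretching of the three forming and breaking bonds in the imaginary mode, C9-N6 makes up 70%; of the stretching of the three forming and breaking bonds in the imaginary mode, C1-C8 makes up 26%. Of the stretching of the three forming and breaking bonds in the imaginary mode, N6-C8 makes up 5%. Progress in bond order gives a second view of the same three bonds. N6-C8 has covered 74% of the way to its product bond order at the transition state. C1-C8 has covered 38% of the way to its product bond order. C9-N6 has covered 66% of the way to its product bond order. N6-C8 is further along than C1-C8 at the transition state, and at the transition state, C9-N6 is further along than C1-C8. Across the three bonds the calculation has a synchronicity of 0.82 at the transition state. The three forming and breaking bonds have made 59% of their change in bond order on average at the transition state. On the overall look of the saddle point, the blind forecast that the transition state would be late does not hold: this is a central transition state.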